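`C[Si](C)(C)C[N:6]=[N+:8]=[N-:2].FC[C:4]#[CH:7]>>C[Si](C)(C)C[n:6]1[n:8][n:2][cH:7][c:4]1CF`

`C=C[N:6]=[N+:8]=[N-:2].FC[C:4]#[CH:7]>>C=C[n:6]1[n:8][n:2][cH:7][c:4]1CF`

Taken from left to right as drawn, the one reaction is a 1,3-dipolar cycloaddition of an azide to an alkyne and so is the other.

One group differs between the two drawings: N6 carries a (trimethylsilyl)methyl group in the (trimethylsilyl)methyl member and a vinyl group in the vinyl member. On the left-hand side of each reaction stand two separate molecules. One is the azide, an open chain of N6, N8 and N2 with a positive charge drawn on N8 and a negative one on N2. The other is the alkyne, whose triple bond joins C4, which bears a fluoromethyl group, to C7, which bears a hydrogen. On the right-hand side stands one molecule with a ring of five atoms: N6, N8, N2, C7 and C4. In both members the right-hand side has two bonds that the left-hand side lacks: N6-C4 and N2-C7. Gone from the drawing are the triple bond between C4 and C7, the open azide chain and its two charges. The changed group sits directly on N6 on both sides, and N6 is an atom that takes a new bond. In the ring, the group stands on the nitrogen next to C4. In the (trimethylsilyl)methyl member a methylene carbon is attached to N6, with the silicon on that carbon; in the vinyl member the carbon on N6 starts the double bond.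

The four numbers rest on the structures optimised in the gas phase; reaction energies are ranked with their signs, the more negative being the lower, and not ranked at 1.0 kcal/mol or less apart; for both members the reaction energy is taken between the separate, relaxed molecules of the two sides, right-hand side less left-hand side; what is compared throughout is the electronic reaction energy at B3LYP-D3(BJ)/def2-SVP. In the gas phase, -81.0 kcal/mol is computed as the reaction energy of the (trimethylsilyl)methyl member, -74.4 kcal/mol as that of the vinyl member: the (trimethylsilyl)methyl member is lower in reaction energy by 6.6 kcal/mol. The (trimethylsilyl)methyl member's reaction energy in a conductor-like polarizable continuum model of toluene amounts to -81.3 kcal/mol, the vinyl member's to -74.9 kcal/mol; the difference comes to 6.4 kcal/mol, and the lower value belongs to the (trimethylsilyl)methyl member. On paper, the vinyl member's reaction forwards and the (trimethylsilyl)methyl member's backwards add up to an exchange, whose energy is the vinyl member's reaction energy less the (trimethylsilyl)methyl member's. As the medium changes, the (trimethylsilyl)methyl member's reaction energy shifts by -0.3 kcal/mol, the vinyl member's by -0.5 kcal/mol; that takes the difference from +6.6 kcal/mol to +6.4 kcal/mol: a change of 0.2 kcal/mol. In this class, where 420 pairs of 327 reactions are counted, one reaction energy shifts by 0.6 kcal/mol and a pair's difference by 0.2 kcal/mol (median sizes); in eight pairs out of ten the difference changes by 0.6 kcal/mol at most; a lower member is named in the gas phase in 264 pairs; in the conductor-like model of toluene that member stays lower in 237, gives way in none, and the call is too close in 27; that count includes this pair. For one more pair from the class, estimate the difference in the conductor-like model of toluene by the one in the gas phase; eight times out of ten the two lie within 0.6 kcal/mol; the ranking is kept in 237 of 264 ranked pairs; the 0.2 kcal/mol of a difference compares with 0.6 kcal/mol for a reaction energy on its own: at least double; agreement between the two settings is counted; the accuracy of the continuum model is a separate matter. This pair's own difference changes by 0.2 kcal/mol between the two settings, within the rule's 0.6 kcal/mol; and the (trimethylsilyl)methyl member keeps the lower reaction energy from the gas phase to the conductor-like model of toluene.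

How often such an estimate holds was counted on some computed cases of the class; for further cases it may hold less often.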